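The ring of `C[C@H:4]1[C:5](=O)[CH:7]=[C:8]1c1ccccc1` has four carbon atoms. C4 carries a methyl group and one hydrogen, C5 is the carbonyl carbon, C7 carries one hydrogen, and C8 bears a phenyl group. The step as drawn is `C[C@H:4]1[C:5](=O)[CH:7]=[C:8]1c1ccccc1>>C/[CH:4]=[C:8](/c1ccccc1)[CH:7]=[C:5]=O`. Read from the two sides, C5-C4 breaks, C5-C7 rises to a double bond, C8-C4 rises to a double bond and C7-C8 drops to a single bond. In `C/[CH:4]=[C:8](\[CH:7]=[C:5]=O)c1ccccc1`, C5 is the ketene carbon. As drawn, from left to right, this step is an electrocyclic ring opening of a cyclobutenone to a vinylketene.

The forecaster reasoned that the methyl group on C4 would ease the opening by stabilizing developing allylic character at that carbon. It thought that the methyl group would turn toward the ketene arm and that this rotation would take back part of that gain. The phenyl group on C8 should change neither the barrier nor the reaction energy much. It judged that the substituents would shade the barrier slightly downward. The forecaster reasoned that opening the four-membered ring would be a large gain. It argued that a ketene in place of a normal ketone and the exchange of a carbon-carbon single bond for a pi bond would offset this gain. It expected the conjugated product alkene to pull the balance back a little. It concluded that the reaction would end slightly uphill.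

For the numbers that come next, the level is ωB97M-V/def2-TZVP//B3LYP-D3(BJ)/def2-SVP in the gas phase and the energies are given in electronic energy, unless something else is named; a barrier is counted from the reactant at its lowest located minimum. The calculation assigns the opening a 31.4 kcal/mol barrier in electronic energy above the reactant at its lowest located minimum at ωB97M-V/def2-TZVP//B3LYP-D3(BJ)/def2-SVP in the gas phase. The blind forecast of 29.0 kcal/mol for the barrier in electronic energy above the reactant at its lowest located minimum at ωB97M-V/def2-TZVP//B3LYP-D3(BJ)/def2-SVP in the gas phase lies 2.4 kcal/mol under the calculated value.

The same saddle point can be quoted in other kinds of energy. Zero-point energy brings a 29.7 kcal/mol barrier in electronic energy with zero-point energy above the reactant at its lowest located minimum at ωB97M-V/def2-TZVP//B3LYP-D3(BJ)/def2-SVP in the gas phase. The enthalpy of activation is the heat taken up at constant pressure in going from the reactant to the saddle point, vibrational energy included. For this opening the figure is a 29.7 kcal/mol barrier in enthalpy above the reactant at its lowest located minimum at ωB97M-V/def2-TZVP//B3LYP-D3(BJ)/def2-SVP in the gas phase. Free energy comes next, with a 29.9 kcal/mol barrier in free energy (harmonic, 1 atm) above the reactant at its lowest located minimum at ωB97M-V/def2-TZVP//B3LYP-D3(BJ)/def2-SVP in the gas phase. The harmonic treatment at the other standard state gives a 29.9 kcal/mol barrier in free energy (harmonic, 1 M) above the reactant at its lowest located minimum at ωB97M-V/def2-TZVP//B3LYP-D3(BJ)/def2-SVP in the gas phase. Treating the low modes after Grimme gives a 29.8 kcal/mol barrier in free energy (low modes after Grimme, 1 atm) above the reactant at its lowest located minimum at ωB97M-V/def2-TZVP//B3LYP-D3(BJ)/def2-SVP in the gas phase. The other standard state then gives a 29.8 kcal/mol barrier in free energy (low modes after Grimme, 1 M) above the reactant at its lowest located minimum at ωB97M-V/def2-TZVP//B3LYP-D3(BJ)/def2-SVP in the gas phase.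

The remaining question is where the step leads. The path closes with a reaction energy of 2.2 kcal/mol in electronic energy between the minima at the two ends of the path at ωB97M-V/def2-TZVP//B3LYP-D3(BJ)/def2-SVP in the gas phase. It also shows a reaction energy of 1.2 kcal/mol in electronic energy between the minima at the two ends of the path at B3LYP-D3(BJ)/def2-SVP in the gas phase. The step has a reaction energy of 1.8 kcal/mol in electronic energy between the separate, relaxed molecules of the two sides at ωB97M-V/def2-TZVP//B3LYP-D3(BJ)/def2-SVP in the gas phase. The blind forecast of 4.0 kcal/mol for the reaction energy in electronic energy between the separate, relaxed molecules of the two sides at ωB97M-V/def2-TZVP//B3LYP-D3(BJ)/def2-SVP in the gas phase lies 2.2 kcal/mol over the calculated value.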